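`[Pd+:3](<-[OH:6][B-:1]1([c:4]2ccc(cc2)F)OCCO1)(<-[P:2](C(C)(C)C)(C)C(C)(C)C)[c:5]1n2c(C)csc2nc1C(=O)N1CC(N(C2CCCC2)CC1)=O>>[Pd:3]([c:5]1c(C(N2CCN(C3CCCC3)C(=O)C2)=O)nc2n1c(cs2)C)(<-[OH:6][B:1]1OCCO1)(<-[P:2](C)(C(C)(C)C)C(C)(C)C)[c:4]1ccc(cc1)F`

Begin at the fluorine on the aryl ring and walk toward the metal. The fluorine lies across that ring from C4, and C4 carries B1, which bears a negative charge. B1 also holds the two oxygens of a five-membered glycol ring and the hydroxyl oxygen O6, and O6 gives both its electrons to the positively charged Pd3. The metal takes a second arrow from P2. P2 belongs to di-tert-butylmethylphosphine. The remaining bond from Pd3 runs to C5, which lies in a fused pair of five-membered rings containing nitrogen and sulfur, with a methyl group on the sulfur ring. The ring carbon beside C5 bears an amide carbonyl, and this leads to a six-membered lactam carrying a cyclopentyl group. The drawing leaves it out, but C4 bridges B1 and Pd3 from the start. The step is an aryl transfer from boron to palladium (a transmetalation). Pd3-C4 forms and C4-B1 breaks. The neural network potential OrbMol v2 produced the energies and structures.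

The forecaster, given only the drawing, read palladium as a cationic, three-coordinate centre and the tetrahedral boronate as its tethered partner in a tight, preorganised ion pair, with very little distance for the aryl group to travel. The forecaster judged the bond from ring to boron already polarised and somewhat stretched, and expected a low barrier whose cost lay mainly in the strained four-membered ring of metal, oxygen, boron and carbon and in crowding from the phosphine. At the transition state the forecaster pictured the ipso carbon almost bonded to the metal, the bond to boron only moderately stretched, and boron beginning to flatten. The forecaster noted that the aryl group ended opposite the phosphine, which was not ideal, yet reasoned that a full sigma bond from metal to carbon formed and the charge separation collapsed. The forecaster also saw boron regain a neutral trigonal shape, helped by donation from its glycol oxygens, while the hydroxyl oxygen stayed a weak donor opposite the strongly donating heteroaryl carbon, which limited the gain. Even so, the forecaster concluded that neutralising the charges in the gas phase made the step clearly downhill.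

Now the answer, point by point, starting with the two bonds that change. The potential mimics ωB97M-V with def2-TZVPD. Pd3-C4 goes from 2.34 Å before the step to 2.14 Å at the saddle and to 2.03 Å after the step. For the forming bond at the saddle point the guess came to 2.23 Å, 0.09 Å too long. C4-B1 is 1.64 Å before the step and 1.92 Å at the transition state. On the breaking bond at the transition state the forecaster offered 1.87 Å, which is 0.05 Å too short. The sum of the three oxygen-boron-oxygen angles at B1 is 324° before the step, 339° in the transition state and 360° after the step. Turn next to the atoms on the metal. Before the step Pd3-O6 is 2.11 Å, at the transition state 2.15 Å. Before the step the angle C4-Pd3-O6 is 69°, at the transition state 77°, after the step 86°. Before the step the angle C5-Pd3-O6 is 170°, at the saddle point 167°, after the step 169°. At the transition state the four atoms on Pd3 pair off, C4 across from P2 and O6 across from C5. No further arrangement of the groups round palladium was computed.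

The energies complete the answer. The measure is gas-phase electronic energy, from the starting minimum, where nothing else is named. The step needs a barrier of 7.5 kcal/mol in electronic energy. The path was followed from a single initial conformer. The forecast of 10.0 kcal/mol for the barrier in electronic energy turned out 2.5 kcal/mol too high. The end lies 4.4 kcal/mol below the start in electronic energy. The forecast of -13.0 kcal/mol for the end minus the start in electronic energy was 8.6 kcal/mol too low. The thermal treatment gives a barrier of 7.6 kcal/mol in free energy at 298 K, low modes treated after Grimme. In free energy at 298 K the end lies at -5.0 kcal/mol against the start. The same profile gives 11.9 kcal/mol in electronic energy for the reverse step.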